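`O=[S:5]1(=O)[CH2:8][CH:2]=[CH:7][C@H:6]1c1ccc(Br)cc1>>O=[S:5]=O.Brc1ccc(/[CH:6]=[CH:7]/[CH:2]=[CH2:8])cc1`

`O=[S:5]1(=O)[CH2:8][CH:2]=[CH:7][C@@H:6]1C1CCC1>>O=[S:5]=O.C1CC(/[CH:6]=[CH:7]/[CH:2]=[CH2:8])C1`

Read from left to right, both reactions drawn here are of one class: each is a cheletropic loss of sulfur dioxide from a 3-sulfolene to a diene.

The 4-bromophenyl member and the cyclobutyl member share one reacting core. Each reactant is a five-membered ring of one sulfur and four carbons, and the sulfur carries two oxygens by double bonds. Within the ring, S5 is bonded to C8 and to C6, C8 is a methylene carbon bonded to C2, a double bond joins C2 and C7, and C7 is bonded to C6. In each reaction C8-S5 breaks and C6-S5 breaks, and S5 departs with its two oxygens. The four carbons stay in one chain: C8-C2 rises to a double bond, C7-C6 rises to a double bond, and C2-C7 drops to a single bond. The one group that differs sits on C6, itself an atom that loses a bond, and C6 also bears one hydrogen. In the 4-bromophenyl member that group is a benzene ring joined to C6, with bromine at the ring position opposite the point of attachment; in the cyclobutyl member it is a saturated four-membered carbon ring joined to C6. The products of each reaction are sulfur dioxide and an open-chain diene with a methylene end at C8 and the varied group on C6, drawn trans across the C7-C6 double bond.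

Which barrier is the lower is said only for gaps over 1.0 kcal/mol; one set of geometries, from B3LYP-D3(BJ)/def2-SVP, serves both levels; either member's barrier starts from the reactant at its lowest located minimum; electronic energy and the gas phase apply to every barrier here.

The barriers at M06-2X/def2-TZVP are 26.8 kcal/mol for the 4-bromophenyl member and 30.4 kcal/mol for the cyclobutyl member: the 4-bromophenyl member has the lower barrier, by 3.6 kcal/mol.

At ωB97M-V/def2-TZVP one finds a barrier of 29.4 kcal/mol for the 4-bromophenyl member and of 32.7 kcal/mol for the cyclobutyl member, a gap of 3.3 kcal/mol with the 4-bromophenyl member as the lower.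

Set against M06-2X/def2-TZVP, ωB97M-V/def2-TZVP moves the 4-bromophenyl member's barrier by +2.6 kcal/mol and the cyclobutyl member's by +2.3 kcal/mol; the cyclobutyl member's barrier less the 4-bromophenyl member's makes a gap of +3.6 kcal/mol before the change and of +3.3 kcal/mol after, a move of 0.3 kcal/mol.

With 397 pairs of 293 reactions of this class counted, the sizes of the moves have these medians: 2.1 kcal/mol for a barrier, 0.2 kcal/mol for a gap; for eight of ten gaps the move is 0.4 kcal/mol or less; among the 240 pairs with a called gap at M06-2X/def2-TZVP the order is the same at ωB97M-V/def2-TZVP for 227, the other way round for none and too close to call for 13; this pair is among those counted.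

As for a further pair of this class, take the gap at M06-2X/def2-TZVP as the estimate of the gap at ωB97M-V/def2-TZVP, usually to within 0.4 kcal/mol; against a gap's 0.2 kcal/mol, a barrier's own median move is 2.1 kcal/mol: twice as much or more; what is counted is what the change of level does to a pair's gap, not the error of either level.

With 0.3 kcal/mol, the move of this pair's gap lies within the allowance of 0.4 kcal/mol; the order of the two holds, with the 4-bromophenyl member the lower at M06-2X/def2-TZVP as at ωB97M-V/def2-TZVP.

How often such an estimate holds was counted on some computed cases of the class; for further cases it may hold less often.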